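`CO[B:4](OC)[C@H:7]1[CH:1]=[CH:3][C:5](c2ccoc2)=[CH:6]1`

First, what stands on the page. The ring has five carbons. C7 is its one saturated carbon, and it carries a hydrogen and the dimethoxyboryl group. C7 has two ring neighbours, C1 and C6. C1 is double-bonded to C3, and C6 is double-bonded to C5. The furyl group sits on C5. Both methoxy groups stay on boron.

Here is the step: `CO[B:4](OC)[C@H:7]1[CH:1]=[CH:3][C:5](c2ccoc2)=[CH:6]1>>CO[B:4](OC)[C@@H:1]1[CH:7]=[CH:6][C:5](c2ccoc2)=[CH:3]1`.

The step drawn here, read from left to right, is a [1,5]-sigmatropic shift of a boryl group around a cyclopentadiene ring.

The two sides of this step are mirror images of one molecule, which a drawing without stereo marks does not show: the step is degenerate.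

Now I read the bonds. B4-C7 breaks and B4-C1 forms. C1-C3 drops to a single bond, and C5-C6 drops to a single bond. C7-C6 rises to a double bond, and C3-C5 rises to a double bond. So C1 ends as the saturated carbon that bears boron, and C7 ends as a doubly bonded ring carbon.

What was there to go on from the structures alone? The forecaster reasoned that the empty orbital on boron would let it bridge C1 and C7 on its way across. The forecaster argued that lone pairs on the methoxy oxygens would feed that orbital and dampen the bridging. The forecaster concluded that the barrier should stand above that of a bare dialkylboryl group and under those of ordinary carbon shifts. The forecaster pictured both minima with boron on a saturated ring carbon and the furyl group at an internal diene position. It concluded that the two sides should be equal in energy.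

How high is the climb? I need a convention for that. Energies are given in electronic energy at ωB97M-V/def2-TZVP//B3LYP-D3(BJ)/def2-SVP in the gas phase, unless something else is named, and a barrier is counted from the reactant at its lowest located minimum. The calculation finds a barrier in electronic energy above the reactant at its lowest located minimum at ωB97M-V/def2-TZVP//B3LYP-D3(BJ)/def2-SVP in the gas phase that comes to 15.5 kcal/mol.

The blind forecast of 19.0 kcal/mol for the barrier in electronic energy above the reactant at its lowest located minimum at ωB97M-V/def2-TZVP//B3LYP-D3(BJ)/def2-SVP in the gas phase was 3.5 kcal/mol too high.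

I stay at this one saddle point and change the kind of energy, one step at a time. Adding the vibrational zero gives a barrier in electronic energy with zero-point energy above the reactant at its lowest located minimum at ωB97M-V/def2-TZVP//B3LYP-D3(BJ)/def2-SVP in the gas phase that comes to 14.3 kcal/mol. Enthalpy comes next, and I get a barrier in enthalpy above the reactant at its lowest located minimum at ωB97M-V/def2-TZVP//B3LYP-D3(BJ)/def2-SVP in the gas phase that comes to 14.1 kcal/mol. Then free energy: I write down a barrier in free energy (harmonic, 1 atm) above the reactant at its lowest located minimum at ωB97M-V/def2-TZVP//B3LYP-D3(BJ)/def2-SVP in the gas phase that comes to 14.7 kcal/mol. Giving the low modes their own treatment yields a barrier in free energy (low modes after Grimme, 1 atm) above the reactant at its lowest located minimum at ωB97M-V/def2-TZVP//B3LYP-D3(BJ)/def2-SVP in the gas phase that comes to 14.6 kcal/mol.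

One choice remains. For a dissolved species the standard state of a free energy is a fixed reference concentration, and it replaces the fixed pressure of a gas. Making that change, I have a barrier in free energy (harmonic, 1 M) above the reactant at its lowest located minimum at ωB97M-V/def2-TZVP//B3LYP-D3(BJ)/def2-SVP in the gas phase that comes to 14.7 kcal/mol. With the low modes treated their own way, I have a barrier in free energy (low modes after Grimme, 1 M) above the reactant at its lowest located minimum at ωB97M-V/def2-TZVP//B3LYP-D3(BJ)/def2-SVP in the gas phase that comes to 14.6 kcal/mol.

Now I keep the geometries and change the method. With the saddle point and the minima on both sides kept as optimised at B3LYP-D3(BJ)/def2-SVP, the barrier in electronic energy above the reactant at its lowest located minimum in the gas phase comes to 15.9 kcal/mol at B3LYP-D3(BJ)/def2-SVP, 16.6 kcal/mol at B3LYP-D3(BJ)/6-31G(d), 13.0 kcal/mol at PBE0-D3(BJ)/def2-SVP, 13.6 kcal/mol at PBE0-D3(BJ)/def2-TZVP and 15.5 kcal/mol at ωB97M-V/def2-TZVP.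

I take the shifts one at a time. In electronic energy in the gas phase, the change from B3LYP-D3(BJ)/def2-SVP to B3LYP-D3(BJ)/6-31G(d)//B3LYP-D3(BJ)/def2-SVP moves the barrier, counted from the reactant at its lowest located minimum, by 0.7 kcal/mol, which counts as about the same. Next, in electronic energy in the gas phase, the change from B3LYP-D3(BJ)/def2-SVP to PBE0-D3(BJ)/def2-SVP//B3LYP-D3(BJ)/def2-SVP lowers the barrier, counted from the reactant at its lowest located minimum, by 2.9 kcal/mol. Then, in electronic energy in the gas phase, the change from B3LYP-D3(BJ)/def2-SVP to PBE0-D3(BJ)/def2-TZVP//B3LYP-D3(BJ)/def2-SVP lowers the barrier, counted from the reactant at its lowest located minimum, by 2.3 kcal/mol.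

Where does the step lead? I get a reaction energy in electronic energy between the minima at the two ends of the path at ωB97M-V/def2-TZVP//B3LYP-D3(BJ)/def2-SVP in the gas phase that comes to 1.0 kcal/mol. I also note a reaction energy in electronic energy between the minima at the two ends of the path at B3LYP-D3(BJ)/def2-SVP in the gas phase that comes to 1.0 kcal/mol. I record a reaction energy in electronic energy between the separate, relaxed molecules of the two sides at ωB97M-V/def2-TZVP//B3LYP-D3(BJ)/def2-SVP in the gas phase that comes to 0.0 kcal/mol.

The blind forecast of 0.0 kcal/mol for the reaction energy in electronic energy between the separate, relaxed molecules of the two sides at ωB97M-V/def2-TZVP//B3LYP-D3(BJ)/def2-SVP in the gas phase was exactly right, which counts as a hit.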